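`C[C:6](C)=[N+:2](Cc1ccccc1)[BH3-:8]>>C[CH:6](C)[N:2](Cc1ccccc1)[BH2:8]`

`C[C:6](C)=[N+:2](c1cccc(Cl)c1)[BH3-:8]>>C[CH:6](C)[N:2](c1cccc(Cl)c1)[BH2:8]`

One class holds both reactions shown: taken from left to right as drawn, either one is a hydride shift from boron to carbon in the Lewis adduct of a borane and an imine.

The single change between the two structures is the group on N2: a benzyl group in the benzyl member, a 3-chlorophenyl group in the 3-chlorophenyl member. On the left-hand side of each reaction stands one molecule, the adduct, in which N2 is joined to C6 by a double bond and to B8 by a single bond, with a formal positive charge on N2 and a formal negative charge on B8. B8 bears three hydrogens, H8 among them. On the right-hand side stands one molecule again, an aminoborane with no formal charges. The right-hand side has the H8-C6 bond, which the left-hand side lacks. The B8-H8 bond is gone, and two hydrogens remain on B8. C6-N2 drops to a single bond. The changed group is bonded to N2 on both sides: it stands on an atom of that bond, and next to C6 and B8, the atoms that bear H8 on the right and on the left. In the benzyl member, a methylene carbon links N2 to the phenyl ring. In the 3-chlorophenyl member, a ring carbon is bonded to N2 itself, and the chlorine, meta to that carbon, lies further off from the atoms whose bonds change.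

Structures are not part of the comparison: reactants and products are those optimised at B3LYP-D3(BJ)/def2-SVP for both levels; what is compared throughout is the electronic reaction energy in the gas phase; one definition serves both members: right-hand side less left-hand side, taken between the reactant and the product, each at its lowest located minimum; a difference of 1.0 kcal/mol or less is too close to call; above that, the lower reaction energy is the more negative or less positive one.

Taken at M06-2X/def2-TZVP, the reaction energy is -24.0 kcal/mol in the benzyl member's case and -25.8 kcal/mol in the 3-chlorophenyl member's: the 3-chlorophenyl member is lower in reaction energy by 1.8 kcal/mol.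

The reaction energies at ωB97M-V/def2-TZVP are -23.2 kcal/mol (the benzyl member) and -24.6 kcal/mol (the 3-chlorophenyl member); the 3-chlorophenyl member's reaction energy is the lower of the two, by 1.4 kcal/mol.

On paper, the 3-chlorophenyl member's reaction forwards and the benzyl member's backwards add up to an exchange, whose energy is the 3-chlorophenyl member's reaction energy less the benzyl member's.

As the level changes, the benzyl member's reaction energy shifts by +0.8 kcal/mol, the 3-chlorophenyl member's by +1.2 kcal/mol; the difference reads -1.8 kcal/mol at M06-2X/def2-TZVP and -1.4 kcal/mol at ωB97M-V/def2-TZVP and so changes by 0.4 kcal/mol.

The count for this class covers 130 pairs built from 95 reactions: a reaction energy shifts by 0.6 kcal/mol in the median, a difference by 0.2 kcal/mol (sizes only); eight in ten differences change by 0.4 kcal/mol at most; a lower member can be named at M06-2X/def2-TZVP in 90 pairs: at ωB97M-V/def2-TZVP the same member is lower in 83, the other in none, and the call is too close in 7; this pair is one of the pairs counted for the class.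

For one more pair from the class, take the difference as it stands at M06-2X/def2-TZVP and use that value at ωB97M-V/def2-TZVP: eight pairs out of ten stay within 0.4 kcal/mol; the lower member stays the lower in 83 of 90 pairs that can be ranked; single reaction energies are shifted at least twice as much, 0.6 kcal/mol against 0.2 kcal/mol in the median; what is measured is the change of level, not the error of either level.

The rule, applied to this pair, misses by 0.4 kcal/mol, within the 0.4 kcal/mol allowed; and the 3-chlorophenyl member keeps the lower reaction energy from M06-2X/def2-TZVP to ωB97M-V/def2-TZVP.

How often such an estimate holds was counted on some computed cases of the class; for further cases it may hold less often.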